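The forecaster could see the drawn structures, the list of bonds that change, and the level and medium that were asked for. It saw no energy, no length and no bond order. The reactant is `O=C(O)CNO`, and with labels on the reacting atoms the step reads `O=[C:4](O)[CH2:7][NH:6][OH:8]>>[NH:6]=[CH2:7].O=[C:4](O)[OH:8]`.

What must happen can be read off the drawing. The carboxyl carbon C4 is bonded to the methylene carbon C7, C7 to the nitrogen N6, and N6 to the hydroxyl oxygen O8. In the products O8 sits on C4. C4-O8 forms, C7-C4 breaks and N6-O8 breaks, while C7-N6 rises to a double bond. The fragments that remain are `C=N` and `O=C(O)O`. The reacting atoms close a ring of four atoms at the transition state.

How high should such a barrier be? The forecaster reasoned that a shift through so small a ring would be costly, since orbital overlap should be poor and two sigma bonds would have to stretch at once. It thought that two features would soften this. The nitrogen-oxygen bond was thought to be weak and easy to lengthen, and the forecaster judged the carboxyl carbon electrophilic enough that the oxygen could begin to bind there. Even so, the forecaster concluded that cutting a carbon-carbon single bond in this arrangement should keep the barrier high.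

Where on the path should the saddle point lie? The forecaster argued that balanced bond changes in a symmetric-looking arrangement of four centres should give a central transition state. For the lengths, it expected the forming carbon-oxygen bond to be well stretched. The breaking carbon-carbon bond was expected to be somewhat longer than the forming one, because the forecaster thought carbon-carbon bonds longer to begin with.

Now the geometry. The new bond comes up for inspection at the saddle point, where the optimised structure has a C4-O8 distance of 1.76 Å at the transition state; its end value is a C4-O8 distance of 1.37 Å at the product end of the path. On this length, the blind forecast of 1.95 Å for C4-O8 at the transition state is 0.19 Å longer than the calculated value.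

What of the carbon-carbon bond? It starts from a C7-C4 distance of 1.54 Å at the reactant end of the path, and the saddle point shows a C7-C4 distance of 1.80 Å at the transition state. The forecast of 2.05 Å for C7-C4 is 0.25 Å longer than the calculated value.

The third bond is the one between nitrogen and oxygen. The calculation finds an N6-O8 distance of 1.41 Å at the reactant end of the path and an N6-O8 distance of 1.91 Å at the transition state.

How far have the bonds come in terms of bond order? A convention is needed here: bond orders are Wiberg bond orders in the IAO basis and charges are IAO charges, at B3LYP-D3(BJ)/def2-SVP. For the new bond, C4-O8 stands at 48% of its change in bond order at the transition state, and for the carbon-carbon bond, C7-C4 stands at 39% of its change in bond order. For the bond to nitrogen, N6-O8 stands at 51% of its change in bond order. The bond inside the departing imine has a C7-N6 bond order of 1.31. In the computed path on average the three forming and breaking bonds stand at 46% of their change in bond order, with a synchronicity of 0.92 at the transition state. As to the place of the saddle point, the blind forecast that the transition state would be central holds: the saddle point is central.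

What remains is the height. For the energies, barriers are counted from the minimum at the reactant end of the path; unless something else is named they are given in electronic energy, in the gas phase, at ωB97M-V/def2-TZVP//B3LYP-D3(BJ)/def2-SVP. The step ends at a reaction energy of -35.6 kcal/mol in electronic energy between the minima at the two ends of the path at ωB97M-V/def2-TZVP//B3LYP-D3(BJ)/def2-SVP in the gas phase. The climb to the four-atom ring is a barrier in electronic energy above the minimum at the reactant end of the path at ωB97M-V/def2-TZVP//B3LYP-D3(BJ)/def2-SVP in the gas phase that comes to 66.2 kcal/mol. Set against that number, the blind forecast of 52.0 kcal/mol for the barrier in electronic energy above the minimum at the reactant end of the path at ωB97M-V/def2-TZVP//B3LYP-D3(BJ)/def2-SVP in the gas phase lies 14.2 kcal/mol under the calculated value.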